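`C[C:5](=O)[N:6](N)[C:4](=O)[OH:7]`

Around N6 of the reactant stand three groups, an amino group, an acetyl group joined through C5 and a carboxyl group joined through C4, in the reaction as drawn: `C[C:5](=O)[N:6](N)[C:4](=O)[OH:7]>>C[C:5](=O)[OH:7].N[N:6]=[C:4]=O`. In this step, as in every member of its class, a carbon-oxygen bond forms, a carbon-nitrogen bond breaks, a carbon-oxygen bond breaks and a carbon-nitrogen single bond becomes a double bond; the members are steps that start from one molecule, all from two public data sets and recomputed here. The sorting looks at the changing bonds and at which of them share an atom, at nothing beyond in the molecule; the members hold up to 10 non-hydrogen atoms. The reactant `C[C:5](=O)[N:6](N)[C:4](=O)[OH:7]` is a single open-chain molecule in which N6 carries no hydrogen and holds two carbonyl carbons on one nitrogen. Besides N6, C5 bears a methyl group and a carbonyl oxygen. Besides N6, C4 bears a carbonyl oxygen and the hydroxyl oxygen O7, the only hydroxyl oxygen in the molecule. The terminal nitrogen of the amino group bears two hydrogens and is joined to N6 by a single bond. The chain C5, N6, C4, O7 holds all the reacting atoms, and O7 stands at one end of it with C5 at the other. In this step C5-O7 forms, N6-C5 breaks, C4-O7 breaks and N6-C4 rises to a double bond. At the saddle point the reacting atoms form a ring of four atoms. One molecule gives two. The new bond in acetic acid, `C[C:5](=O)[OH:7]`, makes O7 the hydroxyl oxygen of C5. In the amino isocyanate `N[N:6]=[C:4]=O`, C4 now bears two double bonds, one of them to N6. The two barriers are taken from the minimum at the reactant end of the path; one level serves throughout, B3LYP-D3(BJ)/def2-SVP, for geometries and harmonic frequencies too; free energies are for an ideal gas at 1 atm, 298.15 K; in this class one molecule passes through the saddle point. Zero-point energy, thermal enthalpy and entropy all change on the way up; the first two changes, and minus the temperature times the third, make the electronic barrier a free energy of activation. In electronic energy the barrier is 59.2 kcal/mol, in free energy 56.6 kcal/mol: this step's correction comes to -2.6 kcal/mol. A lone molecule gives up neither its translation nor much of its rotation on the way up, so the entropy term stays small: -0.1 kcal/mol. -2.9 kcal/mol is the median correction over 134 of the class's steps, and -4.4 kcal/mol to -1.5 kcal/mol holds four in five of them; the step told here lies inside that range. Taking 2.9 kcal/mol off the electronic barrier of each of these steps gave the one in free energy to within 1.5 kcal/mol in at least four cases in five: the margin to keep. 59.2 kcal/mol less 2.9 kcal/mol leaves 56.3 kcal/mol; computed: 56.6 kcal/mol; the gap, 0.3 kcal/mol, lies inside the margin.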